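Look at these two molecules: `C[C:2](=O)[O:6]/[CH:1]=[CH:9]\[C:3](c1cccc(F)c1)=[O:8]`, with a 3-fluorophenyl group on C3, and `C[C:2](=O)[O:6]/[CH:1]=[CH:9]\[C:3](c1ccccn1)=[O:8]`, with a 2-pyridyl group on C3. What sits around the reacting atoms? An acetyl group sits on O6, and O6 is bonded to C1. C1 carries a double bond to C9, and C9 is joined to C3, the ketone carbon that holds O8. In the 3-fluorophenyl member the ring bears a fluorine at its third position; in the 2-pyridyl member a ring nitrogen stands right next to the ring carbon bonded to C3.

What has to happen? The acetyl group moves from O6 to O8. O8-C2 forms and O6-C2 breaks. C3-C9 rises to a double bond, and C1-O6 rises to a double bond. O8-C3 drops to a single bond, and C9-C1 drops to a single bond.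

Where is the change, then? It sits on C3, an atom of the step itself, right next to O8, the oxygen that receives the acetyl group. You have some open questions now. What does the exchange do to the barrier? What does it do to the two bonds at C2, and to the end of the step?

Begin with the barrier. Unless something else is named, an energy here is an electronic energy at ωB97M-V/def2-TZVP on geometries from B3LYP-D3(BJ)/def2-SVP in the gas phase, and a barrier is counted from the reactant at its lowest located minimum. The calculation starts you with a barrier for the 3-fluorophenyl member of 16.4 kcal/mol in electronic energy above the reactant at its lowest located minimum at ωB97M-V/def2-TZVP//B3LYP-D3(BJ)/def2-SVP in the gas phase. Beside it stands a barrier for the 2-pyridyl member of 17.4 kcal/mol in electronic energy above the reactant at its lowest located minimum at ωB97M-V/def2-TZVP//B3LYP-D3(BJ)/def2-SVP in the gas phase. Read as one gap, the barrier in electronic energy above the reactant at its lowest located minimum at ωB97M-V/def2-TZVP//B3LYP-D3(BJ)/def2-SVP in the gas phase of the 3-fluorophenyl member lies 1.1 kcal/mol below that of the 2-pyridyl member.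

Now go to the transition states, and start at O8, the oxygen beside the change. How long is O8-C2 there, and how long is O6-C2? O8-C2 at the transition state of the 3-fluorophenyl member, 1.76 Å, and O6-C2, 1.77 Å, are about the same. Now the other ring: O8-C2 at the transition state of the 2-pyridyl member, 1.76 Å, and O6-C2, 1.77 Å, are about the same.

And the charges? You need one convention for them: the charges are IAO charges and the bond orders are of Wiberg's kind, in the IAO basis, at B3LYP-D3(BJ)/def2-SVP. Set the two members side by side, and the two members are about the same in the O8-C2 distance, the O6-C2 distance, the charge on O8, the charge on O6 and the charge on C2, all at the transition state. Where on the path does the saddle point stand? The transition state is central in both members.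

Where does the step end? The drawn product carries the acetyl group on O8 and a carbonyl at C1, and the reaction energy in electronic energy between the separate, relaxed molecules of the two sides at ωB97M-V/def2-TZVP//B3LYP-D3(BJ)/def2-SVP in the gas phase for the 2-pyridyl member, 3.1 kcal/mol, and that for the 3-fluorophenyl member, 2.6 kcal/mol, are about the same.

Now take one more look at the barriers: the barrier in electronic energy above the reactant at its lowest located minimum at B3LYP-D3(BJ)/def2-SVP in the gas phase for the 2-pyridyl member, 14.4 kcal/mol, and that for the 3-fluorophenyl member, 13.4 kcal/mol, are about the same.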